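What has to be made and broken in this step, `CC(C)(C)[C:5]#[N+:1][CH-:9][C:8](C)=[CH2:3]>>CC(C)(C)[C:5]1=[N:1][CH:9]=[C:8](C)[CH2:3]1`, and what stands on each side of the arrow?

One new bond has to be made, C5-C3, and the drawing shows no bond broken outright.

The step drawn here, read from left to right, is a 1,5-electrocyclisation of a C-vinyl nitrile ylide.

On the left stands `[CH2:3]=[C:8](C)[CH-:9][N+:1]#[C:5]C(C)(C)C`, an open chain whose reacting atoms run in the order C5, N1, C9, C8, C3. It carries a formal positive charge on N1 and a formal negative charge on C9. C5 is joined to N1 by a triple bond, and a tert-butyl group sits on C5. C9 bears one hydrogen and links the ylide part to the vinyl group. That vinyl group has a methyl group on C8 and ends in C3, a methylene end, which is double bonded to C8. C5 and C3 are the two ends of the chain.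

On the right stands `C[C:8]1=[CH:9][N:1]=[C:5](C(C)(C)C)[CH2:3]1`, a neutral five-membered ring with one nitrogen in it. The new bond C5-C3 closes this ring by joining the two chain ends. C5-N1 drops to a double bond. C8-C3 drops to a single bond, and C9-C8 rises to a double bond. The formal charges on N1 and C9 are gone from the drawing of the product, and C9 now bears its hydrogen on a doubly bonded ring carbon.

In this class one molecule becomes another; the two reaction energies told here are taken between the reactant and the product, each at its lowest located minimum, as the product side's energy less the reactant side's; a single level serves throughout, B3LYP-D3(BJ)/def2-SVP in the gas phase, for geometries and harmonic frequencies too; free energies are for ideal gases at 298.15 K, each species at 1 atm.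

A correction of +2.9 kcal/mol leads from this step's reaction energy of -40.1 kcal/mol in electronic energy to -37.2 kcal/mol in free energy.

By itself the entropy term is +1.8 kcal/mol: no molecule is gained or lost, so little free motion is traded for vibration or back; beside the entropy term stands +1.1 kcal/mol of zero-point energy and thermal enthalpy.

For the 14,077 computed steps of whatever class in which one molecule becomes another, the largest with 26 non-hydrogen atoms, the median of the corrections is 0.0 kcal/mol and four in five fall between -1.7 kcal/mol and +2.8 kcal/mol; without a class to go by, the estimate is the electronic reaction energy itself, give or take 2.8 kcal/mol.

+3.4 kcal/mol is the median correction of 99 counted steps of this one class; four in five of them lie from +2.6 kcal/mol to +4.0 kcal/mol; this step's own correction lies inside that range.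

To estimate the reaction energy in free energy of a further step of this class, add 3.4 kcal/mol to its electronic reaction energy and allow 0.8 kcal/mol, as far as that range reaches from the median; a margin here is on the correction alone, not on the reaction energy's own accuracy.

Here the rule by the count of molecules leaves -40.1 kcal/mol as it stands, and the calculation gives -37.2 kcal/mol: a gap of 2.9 kcal/mol, outside that rule's margin of 2.8 kcal/mol.

By the class's median, -40.1 kcal/mol plus 3.4 kcal/mol, the estimate for this step is -36.7 kcal/mol: a gap of 0.5 kcal/mol to the computed -37.2 kcal/mol, inside the class's margin of 0.8 kcal/mol; on this step the class's rule is the closer of the two. This step's electronic reaction energy is better taken from ωB97M-V/def2-TZVP, which on the same geometries gives -48.7 kcal/mol.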